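`C/[N+:9]([O-:5])=[CH:8]/C1CC1.C[C:3]#[CH:6]>>C[N:9]1[O:5][CH:6]=[C:3](C)[C@@H:8]1C1CC1`

`C/[N+:9]([O-:5])=[CH:8]/c1cccc(Cl)c1.C[C:3]#[CH:6]>>C[N:9]1[O:5][CH:6]=[C:3](C)[C@H:8]1c1cccc(Cl)c1`

Read from left to right, both reactions drawn here are of one class: each is a 1,3-dipolar cycloaddition of a nitrone to an alkyne.

The two drawings differ in a single group, the one on C8. The cyclopropyl member carries a three-membered carbon ring there, joined through one of its ring carbons. The 3-chlorophenyl member carries a benzene ring there, with a chlorine atom meta to the ring carbon bound to C8. C8 is itself a reacting atom, one of the two carbons between which a new bond forms. The rest of the drawing is common to both members. Each nitrone has a methyl group on N9, which bears the formal positive charge, and O5, which bears the formal negative charge, on that same nitrogen. C8 is doubly bonded to N9 and carries one hydrogen besides its group. The alkyne has a methyl group on C3 and a hydrogen on C6. In both reactions C8-C3 forms and O5-C6 forms, and no bond breaks. C8-N9 drops to a single bond, and C3-C6, a triple bond in the alkyne, is a double bond in the product. Each product is a neutral five-membered ring of N9, O5, C6, C3 and C8, with methyl groups on N9 and C3 and the varied group on C8, now a stereocentre.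

The kind of energy and the level stay the same throughout: electronic energy, at B3LYP-D3(BJ)/def2-SVP; two barriers that lie 1.0 kcal/mol or less apart count as too close to call; the zero of both barriers is the separated molecules; each structure is the one optimised in the gas phase, with the solvent model added by a single-point calculation. The cyclopropyl member comes to a barrier of 12.1 kcal/mol in the gas phase, the 3-chlorophenyl member to one of 13.2 kcal/mol; between the two lies a gap of 1.1 kcal/mol, the cyclopropyl member being the lower. For the cyclopropyl member the barrier in a conductor-like polarizable continuum model of toluene is 14.4 kcal/mol, for the 3-chlorophenyl member it is 15.4 kcal/mol; with 1.0 kcal/mol between the two, the barriers are too close to call. The barriers move by +2.3 kcal/mol for the cyclopropyl member and by +2.2 kcal/mol for the 3-chlorophenyl member between the gas phase and the conductor-like model of toluene: the gap (the 3-chlorophenyl member's barrier less the cyclopropyl member's) goes from +1.1 kcal/mol to +1.0 kcal/mol and so moves by 0.1 kcal/mol. For the 266 pairs counted in this class, which 274 reactions make up, the median size of a barrier's move is 2.2 kcal/mol, that of a gap's move 0.2 kcal/mol; 0.4 kcal/mol or less is the move of eight gaps in ten; where the gap is called in the gas phase, in 183 pairs, the order holds in the conductor-like model of toluene in 173, turns in none and is too close to call in 10; the count takes in this pair too. Turning to a further pair of the class, what the gap is in the gas phase serves as the estimate in the conductor-like model of toluene, and eight of ten stay within 0.4 kcal/mol of that; a single barrier is another matter: its median move, 2.2 kcal/mol, is at least twice the gap's, 0.2 kcal/mol; these numbers leave aside how near the continuum model comes to the truth. The gap of this pair moves by 0.1 kcal/mol, which lies within the 0.4 kcal/mol that covers eight cases of ten; the cyclopropyl member has the lower barrier in the gas phase; in the conductor-like model of toluene the two are too close to call.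

How often such an estimate holds was counted on some computed cases of the class; for further cases it may hold less often.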